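In `COC(=O)[C:9]1=[CH:8]C[CH:5]=[CH:4]1.COC(=O)C[CH:3]=[O:2]>>COC(=O)C[C@@H:3]1[C@@H:8]2C[C@@H:5]([CH:4]=[C:9]2C(=O)OC)[O:2]1` two bonds form, C8-C3 and C5-O2. C3-O2 drops to a single bond, C8-C9 and C4-C5 each drop to a single bond, and C9-C4 rises to a double bond. The ester group on C9 and the ester-bearing methylene on C3 stay as drawn. The transition state is exo, with the reacting atoms in a ring of six atoms. The step drawn here, read from left to right, is a hetero-Diels-Alder reaction of a diene with a heterodienophile.

Open questions for me: how high is this step, and what exactly do I mean by "the barrier"? Which kind of energy do I quote, and from which zero do I count?

I need a convention in place ahead of any number. Unless something else is named, an energy here is an electronic energy at ωB97M-V/def2-TZVP on geometries from B3LYP-D3(BJ)/def2-SVP in the gas phase and a barrier is counted from the separated molecules. For the saddle point the calculation gives a barrier of 20.0 kcal/mol at ωB97M-V/def2-TZVP//B3LYP-D3(BJ)/def2-SVP in the gas phase, in electronic energy, above the separated molecules. That is my reference, and now I walk through the kinds of energy one at a time.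

Zero-point motion enters next, and the calculation then has a barrier of 22.6 kcal/mol at ωB97M-V/def2-TZVP//B3LYP-D3(BJ)/def2-SVP in the gas phase, in electronic energy with zero-point energy, above the separated molecules. Enthalpy is the next stop, with a barrier of 21.7 kcal/mol at ωB97M-V/def2-TZVP//B3LYP-D3(BJ)/def2-SVP in the gas phase, in enthalpy, above the separated molecules. The free energy of activation is the difference in Gibbs free energy between the transition state and the starting species, the quantity that goes into the rate constant of transition state theory. For this saddle point that quantity is a barrier of 36.8 kcal/mol at ωB97M-V/def2-TZVP//B3LYP-D3(BJ)/def2-SVP in the gas phase, in free energy (harmonic, 1 atm), above the separated molecules. Treating the low modes another way gives a barrier of 37.4 kcal/mol at ωB97M-V/def2-TZVP//B3LYP-D3(BJ)/def2-SVP in the gas phase, in free energy (low modes after Grimme, 1 atm), above the separated molecules. Changing the standard state from the first of these gives a barrier of 34.9 kcal/mol at ωB97M-V/def2-TZVP//B3LYP-D3(BJ)/def2-SVP in the gas phase, in free energy (harmonic, 1 M), above the separated molecules. Both changes at once give a barrier of 35.5 kcal/mol at ωB97M-V/def2-TZVP//B3LYP-D3(BJ)/def2-SVP in the gas phase, in free energy (low modes after Grimme, 1 M), above the separated molecules.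

Second question, the zero. Two partners mean two possible starting points: the separated molecules, or the complex that they form, which is also the minimum at the reactant end of the path. How high is the saddle point over that complex? The calculation has a barrier of 26.7 kcal/mol at ωB97M-V/def2-TZVP//B3LYP-D3(BJ)/def2-SVP in the gas phase, in electronic energy, above the complex of the two partners. Moving to the free-energy count on this zero brings a barrier of 31.1 kcal/mol at ωB97M-V/def2-TZVP//B3LYP-D3(BJ)/def2-SVP in the gas phase, in free energy (harmonic, 1 atm), above the complex of the two partners. How far apart do the two zeros lie? Counted from the complex of the two partners the barrier in electronic energy at B3LYP-D3(BJ)/def2-SVP in the gas phase is 10.3 kcal/mol higher than counted from the separated molecules. One caution: in a basis of this size each partner borrows the other's basis functions once the two are close, which lowers the complex and the transition state by a few kcal/mol against the separated molecules (basis-set superposition).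

That leaves the far end of the path, where the new ring stands finished. The path ends with a -1.5 kcal/mol reaction energy at B3LYP-D3(BJ)/def2-SVP in the gas phase, in electronic energy, between the minima at the two ends of the path. The step shows a -7.1 kcal/mol reaction energy at ωB97M-V/def2-TZVP//B3LYP-D3(BJ)/def2-SVP in the gas phase, in electronic energy, between the minima at the two ends of the path.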